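Bonds to make and break in `C[C:3]1=[C:7](c2ccccc2Cl)[CH2:5]S[CH2:8]1>>C[c:3]1[c:7](-c2ccccc2Cl)[cH:5]s[cH:8]1.[H][H]`: H5-H8 forms, H5-C5 breaks and C8-H8 breaks. As drawn, from left to right, this step is a loss of dihydrogen from a five-membered ring (a 1,4-elimination across the ring).

Reading the drawing: the reactant ring has five atoms, namely sulfur, C5, C7, C3 and C8. Sulfur stands between C5 and C8, and each of those two carbons carries two hydrogens on the left and one on the right. C3 bears the methyl group, and C7 bears the chlorophenyl ring, with its chlorine on the carbon next to the point of attachment. H5 comes off C5 and H8 comes off C8, so the new H5-H8 bond joins hydrogens from the two carbons flanking sulfur. With the product ring written out in single and double bonds, C5-C7 rises to a double bond, C3-C8 rises to a double bond and C7-C3 drops to a single bond.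

Open questions for this one saddle point. How high is it? How far does that number differ from one level to another? And what separates the two ends of the step at each level?

The saddle point and the minima on both sides were optimised at B3LYP-D3(BJ)/def2-SVP, and each of the other four levels here is a single point on those structures. Convention for these notes: the setting, unless another is named: electronic energy, B3LYP-D3(BJ)/def2-SVP, the gas phase, with a barrier measured from the reactant at its lowest located minimum.

Barriers now, starting at the geometry's own level, where the calculation finds a 60.7 kcal/mol barrier in electronic energy above the reactant at its lowest located minimum at B3LYP-D3(BJ)/def2-SVP in the gas phase. The next level, on the same basis set, gives a 60.6 kcal/mol barrier in electronic energy above the reactant at its lowest located minimum at PBE0-D3(BJ)/def2-SVP//B3LYP-D3(BJ)/def2-SVP in the gas phase. One basis set on, with the functional kept, I have a 60.2 kcal/mol barrier in electronic energy above the reactant at its lowest located minimum at PBE0-D3(BJ)/def2-TZVP//B3LYP-D3(BJ)/def2-SVP in the gas phase. Another functional on that basis set comes out with a 64.4 kcal/mol barrier in electronic energy above the reactant at its lowest located minimum at ωB97M-V/def2-TZVP//B3LYP-D3(BJ)/def2-SVP in the gas phase. The last entry in my list is a 68.0 kcal/mol barrier in electronic energy above the reactant at its lowest located minimum at M06-2X/6-31G(d)//B3LYP-D3(BJ)/def2-SVP in the gas phase.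

Now the two ends of the step, in the same order of levels. The starting value is a reaction energy of 16.3 kcal/mol in electronic energy between the separate, relaxed molecules of the two sides at B3LYP-D3(BJ)/def2-SVP in the gas phase. Next comes a reaction energy of 19.9 kcal/mol in electronic energy between the separate, relaxed molecules of the two sides at PBE0-D3(BJ)/def2-SVP//B3LYP-D3(BJ)/def2-SVP in the gas phase. Then I note a reaction energy of 17.6 kcal/mol in electronic energy between the separate, relaxed molecules of the two sides at PBE0-D3(BJ)/def2-TZVP//B3LYP-D3(BJ)/def2-SVP in the gas phase. After that stands a reaction energy of 17.0 kcal/mol in electronic energy between the separate, relaxed molecules of the two sides at ωB97M-V/def2-TZVP//B3LYP-D3(BJ)/def2-SVP in the gas phase. The list closes with a reaction energy of 20.3 kcal/mol in electronic energy between the separate, relaxed molecules of the two sides at M06-2X/6-31G(d)//B3LYP-D3(BJ)/def2-SVP in the gas phase.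

Back to the barrier, each level set against the geometry's own, same order again. In electronic energy in the gas phase, the change from B3LYP-D3(BJ)/def2-SVP to PBE0-D3(BJ)/def2-SVP//B3LYP-D3(BJ)/def2-SVP moves the barrier, counted from the reactant at its lowest located minimum, by 0.1 kcal/mol: the two values count as about the same. For the next basis set, in electronic energy in the gas phase, the change from B3LYP-D3(BJ)/def2-SVP to PBE0-D3(BJ)/def2-TZVP//B3LYP-D3(BJ)/def2-SVP moves the barrier, counted from the reactant at its lowest located minimum, by 0.5 kcal/mol: the two values count as about the same. On to the other functional: in electronic energy in the gas phase, the change from B3LYP-D3(BJ)/def2-SVP to ωB97M-V/def2-TZVP//B3LYP-D3(BJ)/def2-SVP raises the barrier, counted from the reactant at its lowest located minimum, by 3.7 kcal/mol. The entry that closes the list: in electronic energy in the gas phase, the change from B3LYP-D3(BJ)/def2-SVP to M06-2X/6-31G(d)//B3LYP-D3(BJ)/def2-SVP raises the barrier, counted from the reactant at its lowest located minimum, by 7.3 kcal/mol.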